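Which groups sit at the reacting atoms of `CC(C)C1(C)C[C:9](=[O+:7][O-:3])C1>>CC(C)C1(C)C[C:9]2(C1)[O:7][O:3]2`?

As drawn, from left to right, this step is a closure of a carbonyl oxide to a dioxirane.

The reactant is a single molecule built on a four-membered carbon ring. One ring carbon carries a methyl group and an isopropyl group. Across the ring from that carbon stands C9, with a ring methylene group on either side of it. Outside the ring, C9 bears the carbonyl oxide unit. O7 is drawn doubly bonded to C9 and has a formal positive charge, and O3 is the terminal oxygen, with a formal negative charge.

What does the other side hold? The product is also a single molecule, and it carries a three-membered ring of one carbon and two oxygens. The carbon of that ring is also a member of the four-membered ring, and it is a spiro centre.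

Which bonds change between the two sides? One bond is new: C9-O3 forms. C9-O7 drops to a single bond. No bond is drawn as broken. The product side shows neither of the formal charges on O7 and O3. C9 has three bonded neighbours on the reactant side and four on the product side.

A single level serves throughout, B3LYP-D3(BJ)/def2-SVP in the gas phase, for geometries and harmonic frequencies too; the class is one in which one molecule becomes another; each reaction energy is the difference between the reactant and the product, each at its lowest located minimum: what the product side has, less what the reactant side has.

A correction of +0.8 kcal/mol leads from this step's reaction energy of -21.5 kcal/mol in electronic energy to -20.7 kcal/mol with zero-point energy.

With the count of molecules unchanged no vibration is won from free motion or lost to it; each vibration holds zero-point energy even at absolute zero, and the correction comes from how stiff the vibrations are on either side.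

Whatever the class, over 17,607 computed steps in which one molecule becomes another, the largest with 26 non-hydrogen atoms, the correction has a median of 0.0 kcal/mol, and four in five lie between -0.9 kcal/mol and +1.9 kcal/mol; for any such step of a class not counted here the rule by the count of molecules lets the electronic reaction energy stand as the estimate; margin 1.9 kcal/mol.

The 32 steps counted for this class have their median correction at +0.6 kcal/mol, and four in five of the corrections lie between +0.3 kcal/mol and +0.8 kcal/mol; this step lies at the upper end of that range.

On a further step of the class the estimate of the reaction energy with zero-point energy is its electronic reaction energy plus 0.6 kcal/mol, with a margin of 0.3 kcal/mol (how far that range reaches from its median: at least four in five of the counted steps stay within that margin); the margins told here describe the correction's spread, not the reaction energy's accuracy.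

Here the rule by the count of molecules leaves -21.5 kcal/mol as it stands, and the calculation gives -20.7 kcal/mol: a gap of 0.8 kcal/mol, inside that rule's margin of 1.9 kcal/mol.

With the class known, -21.5 kcal/mol plus 0.6 kcal/mol comes to -20.9 kcal/mol, which leaves 0.2 kcal/mol to the computed -20.7 kcal/mol, inside the class's margin of 0.3 kcal/mol; the nearer estimate is the class's.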